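Groups on and next to the reacting atoms, read off the drawing: `Cl[C:3]1=[CH:8][C@@H:1]2[CH:10]=[CH:9][C@H:2]1[CH2:6][CH2:5]2>>Cl[c:3]1[cH:8][cH:1][cH:10][cH:9][cH:2]1.[CH2:6]=[CH2:5]`. As drawn, from left to right, this step is a retro-Diels-Alder loss of an alkene from a bicyclooctadiene to an arene. C1 and C2 are the two bridgeheads, each carrying one hydrogen, and three two-carbon bridges join them: C8-C3, C9-C10 and C6-C5. Chlorine sits on C3, a doubly bonded carbon attached directly to bridgehead C2. Its double-bond partner C8 carries hydrogen and is attached to C1. The C9-C10 bridge is an unsubstituted double bond, and C5 and C6 are methylene carbons. C1-C5 and C2-C6 break, and C6-C5 rises to a double bond, giving ethene. C1-C8, C1-C10, C3-C2 and C2-C9 gain double-bond character, while C8-C3 and C9-C10, double in the reactant, become bonds of the six-membered chlorobenzene ring. Every barrier is taken from the reactant at its lowest located minimum; barriers are told in electronic energy, at B3LYP-D3(BJ)/def2-SVP; nothing was optimised in a solvent model: the gas-phase geometries are kept, and the energy in such a model is computed on them as they are. From the gas phase to a conductor-like polarizable continuum model of acetonitrile this step's barrier goes from 29.3 kcal/mol to 28.8 kcal/mol; the shift with the change of medium is -0.5 kcal/mol. Across the 158 steps counted in this class, the shift of the barrier has -0.7 kcal/mol as its median and -1.2 kcal/mol to -0.1 kcal/mol as the span of eight in ten; this step is one of the counted; it lies within that span. When a further step of the class is taken up, take 0.7 kcal/mol off its barrier in the gas phase to estimate the one in the conductor-like model of acetonitrile; that estimate has a margin of 0.6 kcal/mol, the farthest that the span runs from its median; that margin is on the change of medium alone; at 0.6 kcal/mol the margin is over half of the median's 0.7 kcal/mol: the rule says which way the barrier shifts rather than how far. On the present step 29.3 kcal/mol less 0.7 kcal/mol comes out at 28.6 kcal/mol, and the calculation in the conductor-like model of acetonitrile has 28.8 kcal/mol, a distance of 0.2 kcal/mol, inside the margin; had nothing been taken off, 0.5 kcal/mol would lie between the two.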